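I start with the bonds in `CO[B:1](OC)[CH2:3][C:2]#[C:7]C#N.FC(F)(F)[CH:4]=[O:5]>>CO[B:1](OC)[O:5][C@@H:4](C(F)(F)F)[C:7](C#N)=[C:2]=[CH2:3]`. C7-C4 forms. B1-O5 forms. C3-B1 breaks. So two bonds are made and one is lost. Other bonds change as drawn. C2-C3 rises to a double bond. O5-C4 drops to a single bond. C7-C2 is triple on the left and double on the right. I walk the reacting atoms: B1, C3, C2, C7, C4, O5, and back to B1 through the new B1-O5 bond. That is a ring of six. As drawn, from left to right, this step is a propargylboration of an aldehyde, in which the far end of the triple bond takes the carbonyl carbon over a ring of six. The boron keeps its two methoxy groups. C7 keeps its cyano group. C4 keeps its trifluoromethyl group.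

Now the open questions. How high is the saddle point? From what do I count it? How far apart do two starting points lie? What happens to the number when the geometries stay and the level changes? What does a continuum solvent do to it? Where does the step end?

The height comes next, and it needs a convention. Here the level is ωB97M-V/def2-TZVP//B3LYP-D3(BJ)/def2-SVP in the gas phase, energies are told in electronic energy and a barrier is measured from the separated molecules, save where something else is named. The step carries a barrier of 10.6 kcal/mol at ωB97M-V/def2-TZVP//B3LYP-D3(BJ)/def2-SVP in the gas phase, in electronic energy, above the separated molecules. That is one starting point. The calculation also holds a complex of the two partners at the reactant end of the path, and that minimum is a starting point of its own. From there I read a barrier of 17.3 kcal/mol at ωB97M-V/def2-TZVP//B3LYP-D3(BJ)/def2-SVP in the gas phase, in electronic energy, above the complex of the two partners.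

I want the gap between the two starting points. Counted from the complex of the two partners the barrier in electronic energy at B3LYP-D3(BJ)/def2-SVP in the gas phase is 9.2 kcal/mol higher than counted from the separated molecules. Keep basis-set superposition in mind: with a double-zeta basis, partners that sit close use each other's basis functions, so the complex and the saddle point both come out a few kcal/mol too low relative to the separated molecules.

Now I keep the geometries and change the level. The barrier in electronic energy above the separated molecules in the gas phase, always with the saddle point and the minima on both sides as optimised at B3LYP-D3(BJ)/def2-SVP, comes to 4.6 kcal/mol at B3LYP-D3(BJ)/def2-SVP, 10.8 kcal/mol at B3LYP-D3(BJ)/def2-TZVP, 9.3 kcal/mol at M06-2X/6-311+G(d,p), 2.8 kcal/mol at PBE0-D3(BJ)/def2-SVP and 10.6 kcal/mol at ωB97M-V/def2-TZVP. Each alternative also has a shift against the level of the geometries. I go through them in turn. Set against B3LYP-D3(BJ)/def2-SVP, B3LYP-D3(BJ)/def2-TZVP//B3LYP-D3(BJ)/def2-SVP raises the barrier, counted from the separated molecules, by 6.2 kcal/mol; both barriers are in electronic energy in the gas phase. Next, set against B3LYP-D3(BJ)/def2-SVP, M06-2X/6-311+G(d,p)//B3LYP-D3(BJ)/def2-SVP raises the barrier, counted from the separated molecules, by 4.7 kcal/mol; both barriers are in electronic energy in the gas phase. Then, set against B3LYP-D3(BJ)/def2-SVP, PBE0-D3(BJ)/def2-SVP//B3LYP-D3(BJ)/def2-SVP lowers the barrier, counted from the separated molecules, by 1.8 kcal/mol; both barriers are in electronic energy in the gas phase.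

The surroundings are my last question. I put a continuum around the molecules and begin with the polar solvent. The barrier, counted from the separated molecules, rises by 2.5 kcal/mol on the way from the gas phase into a conductor-like polarizable continuum model of acetonitrile, at B3LYP-D3(BJ)/def2-SVP, in electronic energy. Next, the barrier, counted from the separated molecules, rises by 2.9 kcal/mol on the way from the gas phase into the SMD (solvation model based on density) continuum model of acetonitrile, at B3LYP-D3(BJ)/def2-SVP, in electronic energy. I turn to the other solvent. The barrier, counted from the separated molecules, rises by 1.4 kcal/mol on the way from the gas phase into a conductor-like polarizable continuum model of toluene, at B3LYP-D3(BJ)/def2-SVP, in electronic energy. Then, the barrier, counted from the separated molecules, rises by 2.2 kcal/mol on the way from the gas phase into the SMD (solvation model based on density) continuum model of toluene, at B3LYP-D3(BJ)/def2-SVP, in electronic energy.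

Now the end of the path, with the allene carbons C7, C2 and C3 in place and the oxygen on boron. The step has a -40.4 kcal/mol reaction energy at B3LYP-D3(BJ)/def2-SVP in the gas phase, in electronic energy, between the minima at the two ends of the path. The step shows a -41.8 kcal/mol reaction energy at ωB97M-V/def2-TZVP//B3LYP-D3(BJ)/def2-SVP in the gas phase, in electronic energy, between the minima at the two ends of the path.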